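`Br[c:7]1o[cH:4][cH:9][cH:5]1.c1csc([CH:8]=[O:6])c1`

Bromine on C7, hydrogen on C4, and hydrogen plus a thiophene ring on C8: that is what sits on the reacting carbons as drawn in `Br[c:7]1o[cH:4][cH:9][cH:5]1.c1csc([CH:8]=[O:6])c1>>Br[C@:7]12O[C@H:4]([CH:9]=[CH:5]1)[O:6][C@H:8]2c1cccs1`. The step drawn here, read from left to right, is a hetero-Diels-Alder reaction of a diene with a heterodienophile. The diene is `Br[c:7]1[cH:5][cH:9][cH:4]o1`, a furan. Going round its ring: the oxygen, C7, C5, C9, C4, and back to the oxygen. So C7 and C4 are the diene's two ends, and both are bonded to the ring oxygen. C7 carries the bromine and no hydrogen; C4 carries one hydrogen. C5 and C9 are the inner carbons, with one hydrogen each. The heterodienophile is `[O:6]=[CH:8]c1cccs1`, an aldehyde. Its carbon, C8, bears one hydrogen and the double-bonded oxygen O6, and it is attached to the thiophene at the ring carbon next to sulfur. Now the bonds. Two bonds form: C7-C8 joins the bromine-bearing carbon to the aldehyde carbon, and C4-O6 joins the other diene end to the aldehyde oxygen. No bond breaks. C8-O6 drops to a single bond. C7-C5 and C9-C4 drop to single bonds as well, and C5-C9 rises to a double bond. At the transition state the reacting atoms form a ring of six atoms, and this transition state is exo. The product is `Br[C@:7]12[CH:5]=[CH:9][C@H:4]([O:6][C@H:8]1c1cccs1)O2`. Its new six-membered ring runs C7, C8, O6, C4, C9, C5, and the old furan oxygen now bridges C7 and C4. C7 ends up with bromine, the bridging oxygen, C5 and C8. C4 has hydrogen, the bridging oxygen, C9 and O6. C8 has its hydrogen, the thiophene, C7 and O6. Electronic energies in the gas phase, barriers from the separated molecules; both levels on geometries from B3LYP-D3(BJ)/def2-SVP. This step's barrier reads 25.5 kcal/mol at B3LYP-D3(BJ)/def2-SVP and 29.2 kcal/mol at B3LYP-D3(BJ)/def2-TZVP, a move by +3.7 kcal/mol. Over 638 steps of the class, computed alike, that change has a median of +3.9 kcal/mol; its middle eight tenths run from +3.0 kcal/mol to +4.9 kcal/mol: this step lies inside that span. For a next step of this class computed alike: add the class's median to the barrier at B3LYP-D3(BJ)/def2-SVP and allow for 1.0 kcal/mol: so near the sum came to the barrier at B3LYP-D3(BJ)/def2-TZVP in eight of ten or more of these steps. Tried on this step: 29.4 kcal/mol expected, 29.2 kcal/mol found at B3LYP-D3(BJ)/def2-TZVP: off by 0.2 kcal/mol, inside the allowance.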